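I start at the reactant end of the path, with the molecule as drawn, and I write the whole change down. The step in full: `Fc1cccc(-c2cc[c:3]([N+:8]#[C-:7])cc2)c1>>Fc1cccc(-c2cc[c:3]([C:7]#[N:8])cc2)c1`. The step drawn here, read from left to right, is a rearrangement of an isocyanide to a nitrile.

Now I read the left side atom by atom. Two six-membered rings are joined by a single bond. One ring carries a fluorine atom. The other ring carries the isocyano group. C3 is the ring carbon that holds this group. N8 is bonded to C3 and has a formal positive charge. C7 is the terminal atom of the group. It has a formal negative charge and is joined to N8 by a triple bond.

Then the right side. C7 is bonded to C3. N8 is the terminal atom. The triple bond between C7 and N8 is still drawn, and the formal charges are gone. The fluorine ring is the same on both sides. That gives me my list, and I commit to it. C3-C7 forms. C3-N8 breaks. The group stays on C3 and changes the atom it is held by.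

Three things are open. How high is the barrier? Where on the stretch of bond change does the transition state lie? Do the two bonds change together or one after the other?

I fix what the numbers mean before I use any. Barriers are counted from the minimum at the reactant end of the path; unless something else is named they are given in electronic energy, in the gas phase, at B3LYP-D3(BJ)/def2-SVP. By bond order is meant the Wiberg bond order in the IAO basis.

I walk the path now. My eyes stay on C3 and its two partners, C7 and N8. At 23% of the stretch of the path in which the bonds change the electronic energy at B3LYP-D3(BJ)/def2-SVP in the gas phase is 30.6 kcal/mol above the minimum at the reactant end of the path, with C3-C7 at 2.05 Å (bond order 0.18), C3-N8 at 1.48 Å (0.87).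

Next I go to the top of the climb. Where is it? The transition state comes at 63% of the stretch of the path in which the bonds change. Judged by how far the bond changes have come, the transition state is late. I note the profile as well. The path has a single stage.

How high is that top? The climb to the saddle point comes out as a barrier of 42.0 kcal/mol in electronic energy above the minimum at the reactant end of the path at B3LYP-D3(BJ)/def2-SVP in the gas phase. Beside it stands a barrier of 37.2 kcal/mol in electronic energy above the minimum at the reactant end of the path at ωB97M-V/def2-TZVP//B3LYP-D3(BJ)/def2-SVP in the gas phase.

The third question is next. I take each bond on its own and ask where it reaches the midpoint of its own change. C3-C7 reaches half of its change at 53% of the stretch of the path in which the bonds change, and C3-N8 reaches half of its change at 57% of that stretch.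

I move on to the last part of the stretch and look at the same pair of bonds at C3 once more. At 96% of the stretch of the path in which the bonds change the electronic energy at B3LYP-D3(BJ)/def2-SVP in the gas phase is 23.8 kcal/mol above the minimum at the reactant end of the path, with C3-C7 at 1.49 Å (bond order 0.99), C3-N8 at 2.19 Å (0.06). The point at 96% of that stretch is not the path's end: its energy stands 43.1 kcal/mol above the minimum at the product end of the path. The calculation gives a reaction energy of -19.3 kcal/mol in electronic energy between the minima at the two ends of the path at B3LYP-D3(BJ)/def2-SVP in the gas phase.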